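What do the two sides of this step look like, and how far, and which way, is its reaction energy corrected? Begin with the groups at the reacting atoms, as they stand in the drawing: `C[N+:1]([B-:5](F)(F)[CH2:7][C:2](c1ccoc1)=[CH2:6])=[CH2:9]>>C[N:1]([B:5](F)F)[CH2:9][CH2:6][C:2](c1ccoc1)=[CH2:7]`.

The step drawn here, read from left to right, is a transfer of the allyl group from boron to the imine carbon within the adduct of an allylborane with an imine, over a ring of six, giving an aminoborane.

Take the left side, one molecule carrying two opposite formal charges. C2 bears a furan ring and is the central carbon of the allyl group, with a double bond to the terminal methylene C6 and a single bond to the methylene C7. C7 is attached to boron B5, which also bears two fluorine atoms and the formal minus charge. Next to B5 stands nitrogen N1, which bears a methyl group and the formal plus charge, and its double bond runs to the methylene C9.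

The right side is again one molecule, now with no formal charges. The new bond is C6-C9, and it joins the far end of the allyl group to the former imine carbon. C7-B5 is gone, which leaves B5 with three bonds. N1-C9 drops to a single bond. Within the allyl group, C6-C2 drops to a single bond, and C2-C7 rises to a double bond. C7 is now the terminal methylene on C2, and C6 and C9 form a chain of two methylene groups from C2 to N1.

Energies, geometries and harmonic frequencies alike come from B3LYP-D3(BJ)/def2-SVP, gas phase; a reaction energy here is the product side's energy less the reactant side's, taken between the reactant and the product, each at its lowest located minimum; in this class one molecule becomes another. This step has an electronic reaction energy of -22.7 kcal/mol; with zero-point energy it stands at -20.9 kcal/mol: a correction of +1.8 kcal/mol. Every vibration keeps some energy even at absolute zero, its zero-point energy, and the correction is the change of that energy; no molecule is gained or lost here, so the correction reflects stiffer or softer vibrations, not more or fewer of them. Leaving the class aside and counting all 17,607 computed steps in which one molecule becomes another, none larger than 26 non-hydrogen atoms, the corrections have their median at 0.0 kcal/mol; -0.9 kcal/mol to +1.9 kcal/mol holds four in five; where no class is known, the rule by the count of molecules adds nothing to the electronic reaction energy; keep a margin of 1.9 kcal/mol. The 192 steps counted for this class have their median correction at +1.8 kcal/mol, and four in five of the corrections lie between +1.5 kcal/mol and +2.1 kcal/mol; this step lies inside that range. The class's rule gives a further step's reaction energy with zero-point energy as its electronic reaction energy plus 1.8 kcal/mol, and its margin is 0.3 kcal/mol (how far that range reaches from its median: at least four in five of the counted steps stay within that margin); what the margin covers is the correction's spread, not the error of a reaction energy. Here the rule by the count of molecules leaves -22.7 kcal/mol as it stands, and the calculation gives -20.9 kcal/mol: a gap of 1.8 kcal/mol, inside that rule's margin of 1.9 kcal/mol. With the class's median, -22.7 kcal/mol plus 1.8 kcal/mol, the estimate for this step, -20.9 kcal/mol, meets the computed value to the tenth; the nearer estimate is the class's.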